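Which number do I quote when someone asks how high the barrier of this step is?

Let us begin with the drawing: `C/[N:7]=[CH:1]/[O:4][c:8]1ncc(-c2ccccn2)cn1>>C[N:7]([CH:1]=[O:4])[c:8]1ncc(-c2ccccn2)cn1`. On the left, C8 is a pyrimidine carbon with a ring nitrogen on each side, and the ring carbon opposite it carries a pyridyl group. C8 is bonded to O4 and O4 to C1. C1 bears one hydrogen and is double-bonded to N7, which bears the methyl group. On the right, N7 carries the methyl group, C1 and the pyrimidine, and C1 is double-bonded to O4. Reading across, C8-N7 forms and C8-O4 breaks, so the pyrimidine moves from oxygen to nitrogen. C1-N7 drops to a single bond and O4-C1 rises to a double bond.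

As drawn, from left to right, this step is a Chapman rearrangement.

From these structures one would expect N7 to attack C8 as an internal nucleophile. The forecaster reasoned that the ring nitrogens and the pyridyl group would help the ring carry negative charge. The forecaster expected the bending of N7 toward C8 and the loss of imine conjugation to keep the climb costly. The forecaster reasoned that the step should release energy because an amide would replace the imidate. A carbon-oxygen double bond should take the place of a carbon-nitrogen double bond.

Here is the setting for what comes next: unless something else is named, an energy here is an electronic energy at ωB97M-V/def2-TZVP on geometries from B3LYP-D3(BJ)/def2-SVP in the gas phase and a barrier is counted from the reactant at its lowest located minimum. With that settled, the calculation arrives at a barrier that comes to 34.4 kcal/mol in electronic energy above the reactant at its lowest located minimum at ωB97M-V/def2-TZVP//B3LYP-D3(BJ)/def2-SVP in the gas phase. The blind forecast of 30.0 kcal/mol for the barrier in electronic energy above the reactant at its lowest located minimum at ωB97M-V/def2-TZVP//B3LYP-D3(BJ)/def2-SVP in the gas phase turned out 4.4 kcal/mol too low.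

Next, where does the count start? The minimum at the reactant end of the path is a starting point of its own. The step shows a barrier that comes to 34.4 kcal/mol in electronic energy above the minimum at the reactant end of the path at ωB97M-V/def2-TZVP//B3LYP-D3(BJ)/def2-SVP in the gas phase.

Then there is the level. Hold the structures still and let only the level vary. One set of structures, the saddle point and the minima on both sides as optimised at B3LYP-D3(BJ)/def2-SVP, gives a barrier in electronic energy above the reactant at its lowest located minimum in the gas phase of 33.2 kcal/mol at B3LYP-D3(BJ)/def2-SVP, 34.6 kcal/mol at B3LYP/6-31G(d), 36.2 kcal/mol at M06-2X/6-311+G(d,p), 33.8 kcal/mol at ωB97X-D/6-311+G(d,p) and 34.4 kcal/mol at ωB97M-V/def2-TZVP. Now set each one against the level of the geometry itself. For the first comparison, from B3LYP-D3(BJ)/def2-SVP to B3LYP/6-31G(d)//B3LYP-D3(BJ)/def2-SVP the barrier, counted from the reactant at its lowest located minimum, rises by 1.4 kcal/mol; both barriers are in electronic energy in the gas phase. For the second, from B3LYP-D3(BJ)/def2-SVP to M06-2X/6-311+G(d,p)//B3LYP-D3(BJ)/def2-SVP the barrier, counted from the reactant at its lowest located minimum, rises by 3.0 kcal/mol; both barriers are in electronic energy in the gas phase. For the third, from B3LYP-D3(BJ)/def2-SVP to ωB97X-D/6-311+G(d,p)//B3LYP-D3(BJ)/def2-SVP the barrier, counted from the reactant at its lowest located minimum, moves by 0.6 kcal/mol: the two values count as about the same; both barriers are in electronic energy in the gas phase.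

Last comes the place where the step leads. The path ends with a reaction energy that comes to -20.4 kcal/mol in electronic energy between the minima at the two ends of the path at B3LYP-D3(BJ)/def2-SVP in the gas phase. The same path has a reaction energy that comes to -16.7 kcal/mol in electronic energy between the minima at the two ends of the path at ωB97M-V/def2-TZVP//B3LYP-D3(BJ)/def2-SVP in the gas phase. The step also has a reaction energy that comes to -24.5 kcal/mol in electronic energy between the reactant and the product, each at its lowest located minimum at ωB97M-V/def2-TZVP//B3LYP-D3(BJ)/def2-SVP in the gas phase. The blind forecast of -18.0 kcal/mol for the reaction energy in electronic energy between the reactant and the product, each at its lowest located minimum at ωB97M-V/def2-TZVP//B3LYP-D3(BJ)/def2-SVP in the gas phase turned out 6.5 kcal/mol too high.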